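What comes to mind first when you see `O=C(O)C1=CC[C@@H](COCc2ccc(-c3ccccc3)cc2)[N@@+:3]([CH2:9][CH:6]=[CH2:8])([O-:2])C1>>O=C(O)C1=CC[C@@H](COCc2ccc(-c3ccccc3)cc2)[N:3]([O:2][CH2:8][CH:6]=[CH2:9])C1`? The forecaster thought the driving force would be large, because the separated charges on N3 and O2 should be lost. In kind, the step is a [2,3]-sigmatropic shift of an N-allyl amine oxide.

Now read the two sides with me. In the reactant, N3 stands in a six-membered ring and carries a formal positive charge. It bears O2, with a formal negative charge, and an allyl group attached through C9. The ring also has a carboxylic acid on an alkene carbon and an ether side chain on the carbon next to N3. In the product, O2 is bonded to both N3 and C8, and N3 is neutral. C8-O2 forms and C9-N3 breaks; C6-C9 rises to a double bond and C8-C6 drops to a single bond.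

How long should the two changing bonds be at the transition state? The forecaster reasoned that the carbon-nitrogen bond would be weak and allylic, so it should stretch readily. It expected C8-O2 to stay slightly longer than C9-N3. The forecaster judged that the two distances should be close to each other.

And the barrier? The forecaster assumed that the carboxylic acid could lie close enough to reach O2. Such a contact should steady the reactant more than the transition state, and the forecaster judged that this would raise the barrier.

Now turn to the calculation. Geometries and energies come from OrbMol v2, a neural network potential. For all that comes next, barriers are measured from the minimum at the reactant end of the path and given as gas-phase electronic energy, where nothing else is named.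

Take the new bond. The product has C8-O2 measuring 1.42 Å at the product end of the path, and the saddle point has C8-O2 measuring 1.95 Å at the transition state. The forecast of 2.05 Å for C8-O2 proved 0.10 Å too long.

What about the bond that breaks? The reactant has C9-N3 measuring 1.52 Å at the reactant end of the path, and the saddle point shows C9-N3 measuring 1.97 Å at the transition state. The forecast of 2.00 Å for C9-N3 proved 0.03 Å too long.

You will want bond orders as well. Here GFN2-xTB supplied the Wiberg bond orders. The saddle point carries a C8-O2 bond order of 0.43 at the transition state, beside a C9-N3 bond order of 0.38. Within the allyl unit it carries a C6-C9 bond order of 1.46, beside a C8-C6 bond order of 1.44.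

Now the energies. Next comes a reaction energy that comes to -13.1 kcal/mol between the minima at the two ends of the path.

How high is the saddle point? The calculation gives a 22.4 kcal/mol barrier. The blind forecast of 20.0 kcal/mol for the barrier proved 2.4 kcal/mol too low. Only one starting conformer was followed. The potential's training target was ωB97M-V/def2-TZVPD, which it reproduces approximately. To match DFT on steps of this kind, the energy of the saddle point was lowered by three tenths of a kcal/mol.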